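Which bonds really change, and which ones merely look as though they do? Drawn out, the first reaction is `C=[CH:4][CH:11]=O.N[CH:5]=[O:13]>>C=[CH:4][C@H:5](N)[O:13][CH:11]=O`. Take nothing on trust and go through the labels one at a time. C5-C4 forms, a new carbon-carbon bond. O13-C11 forms, a new carbon-oxygen bond. C11-C4 breaks. That makes two bonds formed and one broken. C5-O13 stays in place and drops to a single bond.

Now check who the players are. On the left stands a chain of three carbons with a carbonyl at its end: a vinyl group, with its inner carbon C4 and its methylene end, sits on the aldehyde carbon C11. Beside it stands formamide, whose carbon C5 carries an amino group, a hydrogen and the carbonyl oxygen O13. Follow the atoms across the arrow. C4 ends on C5, and its methylene end comes along with it. C11 keeps its hydrogen and its own oxygen and ends on O13, which gives a formate ester group. C5 ends with four different groups on it: the hydrogen, the amino group, O13 and the vinyl group through C4. The drawing marks that carbon as a stereocentre. The vinyl double bond stands on both sides of the arrow, untouched, and the amino group stays where it was. The reacting atoms C4, C11, O13 and C5 make up a ring of four atoms at the transition state. Walk round that ring and each of its four edges turns out to be one of the bonds just named.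

Drawn out, the second reaction is `[H]/[N:14]=[C:2](\C)[CH:3]1O[C:1]1(C)C.[H][H]>>C/[C:2]([NH2:14])=[CH:3]\O[CH:1](C)C`. The same check applies. C1-Ha forms and N14-Hb forms. Ha-Hb breaks and C1-C3 breaks. That makes two bonds formed and two broken. C2-N14 drops to a single bond and C2-C3 rises to a double bond.

The players here are an imine and molecular hydrogen. N14 carries a hydrogen and a double bond to C2, and C2 bears a methyl group and C3. C3 sits in an epoxide, a ring of three atoms made of C3, an oxygen and C1, and C1 carries two methyl groups. Ha is bound to Hb on the same side of the arrow. Which bond of that ring goes? The drawing opens the carbon-carbon one, and the ring oxygen stays on both C1 and C3. Ha ends on C1, which then bears two methyl groups, the oxygen and Ha: an isopropyl group on oxygen. Hb ends on N14, and the imine nitrogen has become an amino group. C3 keeps its hydrogen and its oxygen. The reacting atoms Hb, Ha, C1, C3, C2 and N14 make up a ring of six atoms at the transition state.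

Lay the two drawings next to each other and count again. Each reaction forms two bonds. One bond breaks in the first reaction and two in the second, and in each a carbon-carbon bond is among those that break. Much else differs. The second reaction opens a drawn ring of three atoms, and the first reaction starts with no ring at all. Both products carry an amino group, a carbon-carbon double bond and an oxygen between two carbons, yet the double bond is drawn from the start in the first reaction and is new in the second. Now to where the bonds to hydrogen sit among all these changes: in the second reaction a hydrogen is among the atoms whose bonds form or break, in the first reaction none is; both start from two molecules and end as one; the two are paired because their electronic barriers lie within 5.0 kcal/mol, their heavy atoms within three, they share no molecule and are not of one class.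

All barriers here stand at ωB97M-V/def2-TZVP on geometries from B3LYP-D3(BJ)/def2-SVP in the gas phase; each barrier is counted from the separated molecules.

Temperature 298.15 K; zero-point and thermal terms from a frequency calculation at B3LYP-D3(BJ)/def2-SVP.

The barrier of the first reaction, kind by kind, in kcal/mol: 63.5 (electronic energy), 64.5 (with zero-point energy), 63.5 (enthalpy), 76.5 (free energy, harmonic, 1 atm), 74.9 (free energy, low modes after Grimme, 1 M).

The barrier of the second reaction, kind by kind, in kcal/mol: 65.2 (electronic energy), 67.5 (with zero-point energy), 65.3 (enthalpy), 75.4 (free energy, harmonic, 1 atm), 73.2 (free energy, low modes after Grimme, 1 M).

Moving the standard state from 1 atm to 1 M lowers both free-energy barriers by 1.9 kcal/mol at 298.15 K (RT ln 24.46): in each reaction two molecules become one saddle point.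

Apart from the standard state, the last step moves the first reaction's barrier by about +0.2 and the second's by about -0.3 kcal/mol: the low modes' treatment after Grimme.

In electronic energy the second reaction's barrier is the higher by 1.7 kcal/mol; in free energy (low modes after Grimme, 1 M) the first reaction's is, by 1.7 kcal/mol: the order has turned round.

Zero-point energy gives -1.3, the step to enthalpy +1.2, the step to free energy +2.9 and the last step +0.6 kcal/mol to the first reaction's barrier less the second's; a plus raises the first reaction's barrier against the second's.

The largest of the four parts is that of the step to free energy; among pairs of this kind (a hydrogen at the changing bonds in one reaction alone; both from two molecules to one) chosen as this one is, computed alike, in which one step leads at all, it is that step in 42 of every 100; the parts of the step to free energy and of zero-point energy have opposite signs.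

Going from enthalpy to free energy (harmonic, 1 atm) moves the first reaction's barrier by +13.0 and the second reaction's by +10.1 kcal/mol: the first reaction's step is the higher by 2.9 kcal/mol.

Of the first reaction's step of +13.0 kcal/mol from enthalpy to free energy (harmonic, 1 atm), translation gives +10.6, rotation +5.1, the vibrations -2.7 kcal/mol.

The second reaction's step from enthalpy to free energy (harmonic, 1 atm), +10.1 kcal/mol, by its parts: +8.4 from translation, +0.9 from rotation, +0.8 kcal/mol from vibrations.

The gap between the two steps comes from the motion of whole molecules (translation and rotation), 6.4 kcal/mol; 3.5 kcal/mol of it is taken back by the vibrations; in 82 of 100 pairs of this kind in which this step leads the larger of the two differences comes from the motion of whole molecules.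

In 67 of 100 pairs of this kind the zero-point step is the lower where a hydrogen is among the atoms whose bonds form or break; in this pair it is the other way round; here every pair of the kind is counted, whichever step leads, and only the two zero-point steps are compared.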